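`[C@H]1(C(=C)[C@]2(C[C@@]31[C@H](c1c[c:1]c(OC[CH:5]=[CH2:2])c(C)c1[C@@H]3C(=O)OC)CC2)O)O`

What changes in this step, and how high is the climb?

Two bonds need our attention, C5-C1 and C2-C5, in the reaction as drawn: `[C@H]1(C(=C)[C@]2(C[C@@]31[C@H](c1c[c:1]c(OC[CH:5]=[CH2:2])c(C)c1[C@@H]3C(=O)OC)CC2)O)O>>c1(c2c([C@H]3[C@@]4([C@@H](C(=C)[C@](C4)(O)CC3)O)[C@H]2C(=O)OC)c[c:1]2c1OC[C@@H:5]2[CH2:2])C`. C5-C1 forms. C2-C5 becomes a single bond. As drawn, no bond breaks.

Now read the surroundings off the labels. C1 is a carbon of the benzene ring and carries the open valence in the reactant. One ring neighbour of C1 bears a hydrogen, and the other bears the oxygen of the allyl group. That oxygen is linked through a methylene group to C5, which bears one hydrogen and is double-bonded to the terminal methylene carbon, C2. The next ring carbon along bears a methyl group. In the product, C2 carries the open valence, as a methylene end on C5. The rest of the skeleton, with its ester group, two hydroxyl groups and second carbon-carbon double bond, carries no reacting label. The change drawn is an attack of an aryl radical on an allyl group that makes a five-membered ring.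

Two questions about the geometry are open. At the saddle point, how far apart are C5 and C1, and how long is C2-C5? The computation shows a C5-C1 distance of 2.32 Å in the transition structure, set beside a C5-C1 distance of 1.52 Å in the path's last minimum. The other pair of atoms, C2 and C5, comes with C2-C5 measuring 1.32 Å at the path's start, C2-C5 measuring 1.34 Å at the saddle point and C2-C5 measuring 1.48 Å at the product end.

How high is the climb, then, and where does the step finish? For the energies, note that counting starts at the reactant-side minimum, with gas-phase free energy (low modes treated after Grimme, at 298 K and 1 atm). The origin of the coordinates and energies is OrbMol v2 (a neural network potential). The calculation gives this step a 2.7 kcal/mol barrier. Beside it stands a reaction energy that comes to -33.9 kcal/mol from one end of the path to the other. The path began from one starting conformer. The potential stands in for ωB97M-V in def2-TZVPD.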